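`CC(C)/[C:8](C)=[S+:9]/[O-:3].N#C[C:7]#[C:5]C#N`

I start with the ring: five reacting atoms, C8, S9, O3, C5 and C7. That ring is what I follow. Here is the step as drawn: `CC(C)/[C:8](C)=[S+:9]/[O-:3].N#C[C:7]#[C:5]C#N>>CC(C)[C@@:8]1(C)[S:9][O:3][C:5](C#N)=[C:7]1C#N`. The step drawn here, read from left to right, is a 1,3-dipolar cycloaddition of a sulfine (a thiocarbonyl oxide) to an alkyne.

I read the left side now. C8 carries a methyl group and an isopropyl group. C8 is double-bonded to S9. S9 holds a formal positive charge. O3, bonded to S9, holds a formal negative charge. Now the other molecule. C7 and C5 are joined by a triple bond. C7 bears one cyano group and C5 the other.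

On the right side, C8 is bonded to C7 and to S9, S9 to O3, O3 to C5, and C5 to C7. That gives a five-membered ring. The formal charges are gone. The methyl and isopropyl groups stay on C8. The cyano groups stay on C7 and C5.

I commit to this list. Two bonds must form: C8-C7 and O3-C5. C8-S9 drops to a single bond. C7-C5 drops to a double bond. S9-O3 is drawn single on both sides.

Now I fix my terms. Unless something else is named, an energy here is an electronic energy at B3LYP-D3(BJ)/def2-SVP in the gas phase, and a barrier is counted from the complex of the two partners. By bond order is meant the Wiberg bond order in the IAO basis.

Next, the two pairs that must bond: C8 with C7, O3 with C5. At 2% of the stretch of the path in which the bonds change the electronic energy at B3LYP-D3(BJ)/def2-SVP in the gas phase is 7.3 kcal/mol above the complex of the two partners, with C8-C7 at 2.85 Å (bond order 0.04), O3-C5 at 2.37 Å (0.10).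

How high is the pass these atoms have to cross? The calculation finds a 16.4 kcal/mol barrier in electronic energy above the complex of the two partners at B3LYP-D3(BJ)/def2-SVP in the gas phase. Next to it I set a 22.1 kcal/mol barrier in electronic energy above the complex of the two partners at ωB97M-V/def2-TZVP//B3LYP-D3(BJ)/def2-SVP in the gas phase.

Where does the transition state lie? The transition state comes at 37% of the stretch of the path in which the bonds change. Judged by how far the bond changes have come, the transition state is early.

Do C8-C7 and O3-C5 change together or one after the other? C8-C7 is half changed at 59% of the stretch of the path in which the bonds change, and O3-C5 is half changed at 41% of that stretch. The path runs in one stage.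

I turn to the same atoms once more, C8 with C7 and O3 with C5, on the other side of the pass. At 97% of the stretch of the path in which the bonds change the electronic energy at B3LYP-D3(BJ)/def2-SVP in the gas phase is 26.1 kcal/mol below the complex of the two partners, with C8-C7 at 1.65 Å (bond order 0.90), O3-C5 at 1.37 Å (1.06). At 97% of that stretch the path is not yet at its end: the energy there lies 23.5 kcal/mol above the minimum at the product end of the path. End to end, the calculation gives a reaction energy of -49.6 kcal/mol in electronic energy between the minima at the two ends of the path at B3LYP-D3(BJ)/def2-SVP in the gas phase. A basis as small as def2-SVP describes oxidised sulfur poorly. On the same geometries the more reliable ωB97M-V/def2-TZVP gives this step a reaction energy of -47.0 kcal/mol.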